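In this case the forecaster saw the structures, the bonds that change, the level, the medium and the question asked. It saw no number of the calculation: no barrier, no length and no bond order. The step as drawn is `N#C[C@@:10]12[CH:9]=[CH:6][C@@H:4]([CH2:1][CH2:3]1)[C:2](C#N)=[C:11]2C#N>>N#C[c:10]1[cH:9][cH:6][cH:4][c:2](C#N)[c:11]1C#N.[CH2:1]=[CH2:3]`. The step drawn here, read from left to right, is a retro-Diels-Alder loss of an alkene from a bicyclooctadiene to an arene.

The drawing alone shows a good deal. The bridgeheads C10 and C4 are joined by three links: C9 and C6 with their double bond, C11 and C2 with theirs, and the saturated bridge of C3 and C1. C10 carries a cyano group, C4 a hydrogen, and C2 and C11 carry one cyano group each. Two bonds break, C10-C3 and C4-C1. The two-carbon bridge leaves as the alkene `C=C`. The remaining six carbons, C10, C9, C6, C4, C2 and C11, close into the arene `N#Cc1cccc(C#N)c1C#N`, which holds all three cyano groups.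

The forecaster reasoned that both bonds would be cleaved in a single event. It reasoned that the new arene ring would supply the driving force, and it expected a step running downhill in free energy. Such a cycloreversion should have a transition state on the early side, with the breaking bonds stretched only moderately beyond a normal length. The forecaster judged that the two bonds would differ. The forecaster argued that the cyano group at C10 could delocalize developing radical or anionic character. C10-C3 should therefore be the longer of the two at the transition state, and C4-C1 should stay somewhat shorter. The forecaster thought that opening the rigid cage and building the ring would hold the barrier down.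

The calculation takes up these questions in turn. The shape of the profile comes first: the path has a single stage. Unless something else is named, barriers are counted from the minimum at the reactant end of the path and given in free energy (harmonic, 1 atm), in the gas phase, at ωB97M-V/def2-TZVP//B3LYP-D3(BJ)/def2-SVP. The step as a whole comes with a reaction energy of -7.3 kcal/mol at ωB97M-V/def2-TZVP//B3LYP-D3(BJ)/def2-SVP in the gas phase, in free energy (harmonic, 1 atm), between the minima at the two ends of the path. Level after level on the same structures (the saddle point and the minima on both sides, from B3LYP-D3(BJ)/def2-SVP), the barrier in free energy (harmonic, 1 atm) above the minimum at the reactant end of the path in the gas phase reads 24.6 kcal/mol at B3LYP-D3(BJ)/def2-SVP, 29.2 kcal/mol at M06-2X/6-311+G(d,p), 29.1 kcal/mol at PBE0-D3(BJ)/def2-TZVP, 33.8 kcal/mol at ωB97X-D/def2-SVP and 31.9 kcal/mol at ωB97M-V/def2-TZVP. The blind forecast of 36.0 kcal/mol for the barrier in free energy (harmonic, 1 atm) above the minimum at the reactant end of the path at ωB97M-V/def2-TZVP//B3LYP-D3(BJ)/def2-SVP in the gas phase came out 4.1 kcal/mol too high.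

The geometry is next. The optimised structures have C10-C3 measuring 1.59 Å at the reactant end of the path and C10-C3 measuring 2.18 Å at the transition state. The forecast of 2.25 Å for C10-C3 came out 0.07 Å too long, which counts as a hit. At the bridgehead bearing the hydrogen stand C4-C1 measuring 1.57 Å at the reactant end of the path and C4-C1 measuring 2.04 Å at the transition state. The forecast of 2.12 Å for C4-C1 came out 0.08 Å too long, which counts as a hit. Set side by side, C4-C1 at the transition state, 2.04 Å, is shorter than C10-C3, 2.18 Å.

Distances are one measure of the saddle point, and electron sharing is another: by bond order is meant the Wiberg bond order in the IAO basis, by charge the IAO charge, at B3LYP-D3(BJ)/def2-SVP. The two breaking bonds show a bond order of 0.41 for C10-C3 at the transition state and a bond order of 0.50 for C4-C1. In the departing bridge the calculation has a bond order of 1.42 for C1-C3. The two drawn double bonds of the ring stand at a bond order of 1.68 for C9-C6 and a bond order of 1.49 for C2-C11. At C10 the ring bonds show a bond order of 1.17 for C10-C9 and a bond order of 1.14 for C10-C11. At C4 they show a bond order of 1.19 for C6-C4 and a bond order of 1.15 for C4-C2.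

How far along the path does this structure stand? The two breaking bonds come with a synchronicity of 0.93 at the transition state. C10-C3 has made 55% of its change in bond order at the transition state, and C4-C1 has made 48% of its change in bond order. On average the two breaking bonds stand at 52% of their change in bond order. The blind forecast that the transition state would be early does not hold: the saddle point is central.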